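A: Here is the step we have to walk through: `[CoH:5]<-1(<-[P:6](C)(C)c2ccccc2)(<-[CH2:3]=[CH:2]1CSC(n1cnc2c1cccc2)=S)(<-[C-:1]#[O+])<-[C-]#[O+]>>[Co:5]([CH2:3][CH2:2]CSC(=S)n1cnc2c1cccc2)(<-[C-:1]#[O+])(<-[C-]#[O+])<-[P:6](C)(C)c1ccccc1`

B: C2-H5 forms while Co5-H5 and Co5-C2 turn into an agostic contact.

A: As drawn, the step is an insertion of an alkene into a cobalt-hydrogen bond that gives the linear alkyl.

B: Now read the metal. The ligands on Co5 at the start include dimethylphenylphosphine and two carbon monoxide ligands. H5 and the alkene C2-C3 sit on Co5 as well.

A: C3 is the end methylene of that alkene, and C2 carries the tail. The tail runs through a methylene group to sulfur, then to a thiocarbonyl carbon that bears a benzimidazole ring through nitrogen. The tail stays whole across the step, and the phosphine and the carbonyl ligands stay on Co5. At the finish the chain on Co5 begins at C3, and C2 bears the former H5.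

B: Then we turn to the figures.

A: OrbMol v2 (a neural network potential) provided both energies and geometries; OrbMol v2 aims to copy ωB97M-V/def2-TZVPD, and a small network trained at this level on similar steps corrected energies and geometries alike.

B: The drawing leaves some matters open. Which neighbour does the phosphine have on Co5?

A: On Co5, P6 starts beside H5.

B: How does the alkene lie?

A: At the start the alkene lies across the line from Co5 to H5, so its turn is part of the climb.

B: What about the ligand arrangements?

A: One arrangement of the ligands was computed.

B: And the spin?

A: The complex was taken as a singlet throughout.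

B: What happens to H5 and C2 after the step, beyond the alkyl in the drawing?

A: At the end H5 and C2 are held by Co5 in an agostic contact that is not drawn.

B: Let us take the shape along the path, first the atoms in play. At the top C2-H5 is 1.62 Å, at the finish 1.16 Å. Co5-H5 goes from 1.47 Å through 1.50 Å at the top to 1.77 Å. Co5-C2 moves from 2.04 Å at the outset to 2.08 Å at the top and to 2.20 Å at the finish.

A: Next come the alkene carbons. C2-C3 is 1.40 Å at the outset, 1.41 Å at the top and 1.50 Å at the finish. At the top Co5-C3 is 2.03 Å, at the finish 1.95 Å. The angle C3-Co5-H5 is 85° at the top.

B: The other ligands follow. Co5-P6 runs from 2.16 Å at the outset to 2.22 Å at the top and to 2.23 Å at the finish. Co5-C1 runs from 1.80 Å at the outset to 1.76 Å at the top and to 1.75 Å at the finish.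

A: What about the energies?

B: Values are gas-phase electronic energy, measured from the starting minimum.

A: The path crosses a saddle point 9.8 kcal/mol above the start.

B: The barrier rests on one initial conformer.

A: The end lies at 0.6 kcal/mol against the start, which counts as level. Zero-point energy is missing from the electronic energies, and a hydrogen moves in this step. The calculation did not choose which carbon ends on cobalt; the drawing set it.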